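How far along its path does the saddle point of the step `C[C@:9]1(c2ccc(C#N)cc2)[CH:3]=[CH:2][O:6]1>>C/[C:9](c1ccc(C#N)cc1)=[CH:3]/[CH:2]=[O:6]` lie, and where does that place the step among others of its class?

The one bond to be broken is O6-C9, the single bond between the ring oxygen and the ring carbon that carries the two substituents, and no bond forms between atoms that are apart in the reactant. The other changes are changes of order: O6-C2 rises to a double bond, C3-C9 rises to a double bond, and C2-C3 drops to a single bond.

As drawn, from left to right, this step is a four-electron ring opening of a 2H-oxete.

The reactant `C[C@:9]1(c2ccc(C#N)cc2)[CH:3]=[CH:2][O:6]1` is a four-membered ring made of C9, C3, C2 and O6. Going round it, O6 is bonded to C9 and to C2, C2 and C3 share the ring's double bond, and C3 joins the ring back to C9. C9 is the saturated ring carbon, and as drawn it is a stereocentre. It bears two groups: a methyl group and a phenyl ring that has a cyano group para to the point of attachment. C3 and C2 each bear one hydrogen atom and no further group, and O6 has its two ring bonds and nothing else. The bond that breaks therefore has C9 with its methyl and aryl groups at one end and unsubstituted O6 at the other.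

The product `C/[C:9](=[CH:3]/[CH:2]=[O:6])c1ccc(C#N)cc1` is an open chain that runs O6, C2, C3, C9. C2 is now an aldehyde carbon that keeps its hydrogen atom, with O6 as the carbonyl oxygen. C3 still bears its hydrogen atom and is the alkene carbon next to the aldehyde group. C9 is the other alkene carbon; it keeps the methyl group and the aryl group and is no longer a stereocentre. As drawn, the methyl group stands trans to C2 across C3-C9, so the aryl group stands cis to C2. Along the chain, double and single bonds alternate from O6 to C9, and the aryl ring is attached at the end of that run. Reactant and product contain the same atoms, so one molecule goes in and one isomeric molecule comes out.

How far a bond has come means the share that it has made of its change in Wiberg bond order between the path's two ends; energies are electronic, at B3LYP-D3(BJ)/def2-SVP, in the gas phase, counted from the minimum at the reactant end of the path. 22.2 kcal/mol up to the saddle point, -25.8 kcal/mol from end to end of the path. The saddle point in numbers: O6-C9 2.06 Å (bond order 0.41). The 209 steps of its class, computed alike, have a median of 48% for how far the breaking bond has come at the saddle point, and eight of ten lie between 45% and 57%; here it is 58%: this step lies at the upper edge of that span, within a point of its end. Halved at the median of their reaction energies, -27.6 kcal/mol, these steps show a median of 48% at the saddle points of the more downhill half and of 50% in the other half: 2 points apart, the more downhill half the less far along, but step by step the tie is weak (a correlation of +0.23 between reaction energy and progress; under +0.50): in this class the two halves do not part clearly; this step is of the less downhill half. Its class beside two others computed alike, in the order of their median reaction energies; each gives that median and the median of how far the bonds have come at the saddle points: a 1,3-dipolar cycloaddition of an azomethine ylide to an alkene, 258 steps: -43.0 kcal/mol, 27%; this step's class, 209 steps: -27.6 kcal/mol, 48%; a [1,7]-sigmatropic hydrogen shift, 67 steps: -3.7 kcal/mol, 49%. Eight of ten or more of the steps of this step's class keep within 9 points of its median; allow for as much on a next step of the class.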